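`C/[N:7]=[N+:2](\C)[N-:4]C(=O)C(F)(F)F.N#CC[C:8]#[CH:5]`

Which bonds have to be made and which broken between N7, N4, C5 and C8 in `C/[N:7]=[N+:2](\C)[N-:4]C(=O)C(F)(F)F.N#CC[C:8]#[CH:5]>>C[N:7]1[N:2](C)[N:4](C(=O)C(F)(F)F)[C:8](CC#N)=[CH:5]1`? As drawn, from left to right, this step is a 1,3-dipolar cycloaddition of an azimine to an alkyne.

Two bonds form, N7-C5 and N4-C8, and you will look in vain for a bond that breaks outright. What changes in the bonds already there? N7-N2 drops to a single bond, and C5-C8, drawn triple in the alkyne, is drawn double in the product.

Now take the azimine, a chain of three nitrogens: N7, N2, N4. N7 carries a methyl group and no formal charge. N2 carries the second methyl group and the formal positive charge. N4 carries the formal negative charge and a trifluoroacetyl group, bonded through its carbonyl carbon.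

What about the alkyne? C5 is its end carbon, with one hydrogen. C8 is the inner alkyne carbon and carries a methylene group, and that methylene carries the cyano group.

Which end meets which? As drawn, the methylated N7 bonds to the hydrogen-bearing C5, and the acylated N4 bonds to C8, the carbon with the cyanomethyl substituent. In the product you read a ring of five atoms, N7, N2, N4, C8 and C5, and you find no formal charge on any atom.

No structure was relaxed in a solvent model: each such model acts on the gas-phase geometries as they are; every barrier is taken from the separated molecules; every barrier here is an electronic energy at B3LYP-D3(BJ)/def2-SVP. This step's barrier is 2.1 kcal/mol in the gas phase and 6.0 kcal/mol in a conductor-like polarizable continuum model of toluene: a change of +3.9 kcal/mol. Among the steps counted for the class, 406 in all, the barrier shifts by a median of +2.0 kcal/mol, in eight of ten steps by +0.8 kcal/mol to +3.3 kcal/mol; this step is one of the counted; it lies above that span. When a further step of the class is taken up, its barrier in the gas phase plus 2.0 kcal/mol stands for the one in the conductor-like model of toluene, the margin being 1.3 kcal/mol, the farthest that the span runs from its median; what the margin covers is the shift's spread among the counted steps, not a model's error; with 1.3 kcal/mol of margin on 2.0 kcal/mol, eight cases of ten share the sign of the shift, while its size runs from +0.8 kcal/mol to +3.3 kcal/mol. This step's barrier by the rule is 2.1 kcal/mol plus 2.0 kcal/mol, which is 4.1 kcal/mol; computed in the conductor-like model of toluene, the barrier is 6.0 kcal/mol, so that 1.9 kcal/mol lies between the two, outside the margin; with nothing added the gap would be 3.9 kcal/mol.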